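How high is the barrier in `c1csc(/[CH:7]=[CH:2]/[CH:5]=[CH2:4])c1.C=CC(=O)[CH:6]=[CH2:9]>>C=CC(=O)[C@@H:6]1[C@@H:7](c2cccs2)[CH:2]=[CH:5][CH2:4][CH2:9]1`, and what does its transition state look like?

The forecaster thought that the four-carbon diene bearing the thienyl group would close a six-membered ring onto one vinyl arm of the ketone. As drawn, from left to right, this step is a Diels-Alder reaction. Partner A is `[CH2:4]=[CH:5]/[CH:2]=[CH:7]/c1cccs1`, which bears C2, C4, C5 and C7, and partner B is `C=CC(=O)[CH:6]=[CH2:9]`, which bears C6 and C9.

Look at the drawing with me before we reach for any number. The thienyl ring stands on C7, and the carbonyl group stands on C6. Reading across the arrow, C4-C9 and C7-C6 form, C5-C2 rises to a double bond, and C4-C5, C2-C7 and C9-C6 each drop to a single bond. The second vinyl arm of the ketone stays as drawn.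

Now follow the reasoning from the structures alone. The forecaster reasoned that the ketone carbonyl would pull electron density from its attached alkene and leave C9 as the electron-poor end. It reasoned that the thienyl group would push density toward the far terminus, C4. The forecaster concluded that those two ends would match, so C4-C9 should be the more advanced bond and C7-C6 should lag. The forecaster expected C4-C9 near a usual forming-bond distance and C7-C6 still stretched well beyond it. The forecaster expected a donor-substituted diene and an acceptor-substituted dienophile to temper the barrier, and it guessed a figure for the climb from the separated molecules. The forecaster inferred an early transition state because one bond should still be far from formed and the ring should be only partly closed.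

Hold those expectations in mind while we go through the calculation, one quantity at a time. At the saddle point the reacting atoms form a ring of six atoms. The shape is exo and s-cis, with the oxygen of the non-reacting carbonyl group on the same side of its bond to C6 as the double bond C9-C6.

Take the new bonds one by one. The optimised structure has C4-C9 at 2.02 Å at the transition state. The forecast of 2.10 Å for C4-C9 turned out 0.08 Å too long, which counts as a hit. Its partner in the ring closure stands at C7-C6 at 2.72 Å. The forecast of 2.62 Å for C7-C6 turned out 0.10 Å too short, which counts as a hit. For scale, the path ends with C4-C9 at 1.53 Å at the product end of the path and C7-C6 at 1.56 Å.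

Distances are one measure, and electrons give us another. A word on the terms for what comes next: the bond orders are of Wiberg's kind, in the IAO basis and the charges are IAO charges, at B3LYP-D3(BJ)/def2-SVP. The saddle point carries a C4-C9 bond order of 0.48 at the transition state and a C7-C6 bond order of 0.16. Along the chain of partner A you find a C5-C2 bond order of 1.38, a C4-C5 bond order of 1.41 and a C2-C7 bond order of 1.49. The reacting alkene of partner B shows a C9-C6 bond order of 1.43. Now express the new bonds as progress: C4-C9 stands at 47% of its change in bond order, and C7-C6 stands at 17% of its change in bond order. The two forming bonds have made 32% of their change in bond order on average. The blind forecast that the transition state would be early holds: this is an early transition state. Along the path C7-C6 lags behind C4-C9.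

That leaves the height you asked about. For the energies, unless the sentence names something else, read every energy as electronic energy at ωB97M-V/def2-TZVP on geometries from B3LYP-D3(BJ)/def2-SVP in the gas phase and every barrier as measured from the separated molecules. Start with the frontier orbitals, where the gap from the HOMO of partner B to the LUMO of partner A at B3LYP-D3(BJ)/def2-SVP, 5.3 eV, is larger than the gap from the HOMO of partner A to the LUMO of partner B at B3LYP-D3(BJ)/def2-SVP, 3.3 eV. Reaching the saddle point also has a price for each molecule: the electronic distortion energy of partner A at B3LYP-D3(BJ)/def2-SVP in the gas phase, 15.1 kcal/mol, is larger than that of partner B, 9.6 kcal/mol. Against that price stands an electronic interaction energy of -19.5 kcal/mol between the two distorted partners at the transition state at B3LYP-D3(BJ)/def2-SVP in the gas phase. For the step as a whole, the calculation gives a reaction energy of -43.6 kcal/mol between the separate, relaxed molecules of the two sides, in electronic energy at ωB97M-V/def2-TZVP//B3LYP-D3(BJ)/def2-SVP in the gas phase. Now the barrier itself: level after level on the same structures (the saddle point and the minima on both sides, from B3LYP-D3(BJ)/def2-SVP), the barrier in electronic energy above the separated molecules in the gas phase reads 5.1 kcal/mol at B3LYP-D3(BJ)/def2-SVP, 4.3 kcal/mol at B3LYP-D3(BJ)/6-31G(d), 11.9 kcal/mol at M06-2X/def2-TZVP, 12.7 kcal/mol at ωB97X-D/def2-TZVP and 13.1 kcal/mol at ωB97M-V/def2-TZVP. The blind forecast of 17.5 kcal/mol for the barrier in electronic energy above the separated molecules at ωB97M-V/def2-TZVP//B3LYP-D3(BJ)/def2-SVP in the gas phase turned out 4.4 kcal/mol too high.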